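`CO[C:7]1=[CH:4][C@@H:3]2[C:8](=O)[O:10][C@H:6]1[C:9](OC)=[C:11]2C>>CO[c:7]1[cH:4][cH:3][c:11](C)[c:9](OC)[cH:6]1.O=[C:8]=[O:10]`

`CO[C:7]1=[CH:4][C@@H:3]2[C:8](=O)[O:10][C@H:6]1[C:9](SC)=[C:11]2C>>CO[c:7]1[cH:4][cH:3][c:11](C)[c:9](SC)[cH:6]1.O=[C:8]=[O:10]`

One class holds both reactions shown: taken from left to right as drawn, either one is a retro-Diels-Alder loss of carbon dioxide from the bicyclic adduct of a 2-pyrone and an alkyne.

The methoxy member and the methylthio member share their skeleton: on the left-hand side stands a six-membered carbon ring with two double bonds, spanned by a two-atom bridge, and on the right-hand side stand a benzene ring and carbon dioxide. The bridge joins C3 to C6: C3 is bonded to C8, which carries the carbonyl oxygen, C8 to O10, and O10 to C6. Look for the bonds that are gone and you find two, C3-C8 and C6-O10. C8 and O10 make up the carbon dioxide of the right-hand side. No new bond links atoms that stand apart on the left-hand side. The other changes lie in bonds already there: O10-C8 rises to a double bond, and in the ring C3-C4, C3-C11, C7-C6 and C6-C9 gain double-bond character, while C4-C7 and C11-C9 give up the double bonds drawn on the left-hand side. The one group that changes sits on C9: a methoxy group in the methoxy member, a methylthio group in the methylthio member. On the left-hand side it stands on an end of the C11-C9 double bond, next to C6, whose bond to O10 is gone, and two bonds from C3, whose bond to C8 is gone. On the right-hand side it stands on that same ring carbon, between C6 and C11.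

Reactants and products keep the structures optimised at B3LYP-D3(BJ)/def2-SVP, where their harmonic frequencies are computed as well; only the kind of energy changes; level and medium stay B3LYP-D3(BJ)/def2-SVP and the gas phase; a reaction energy is, for both members, the difference between the separate, relaxed molecules of the two sides, left-hand side subtracted from right-hand side; a difference of 1.0 kcal/mol or less is too close to call; above that, the lower reaction energy is the more negative or less positive one; zero-point correction means adding, for each molecule, the energy that its harmonic vibrations keep at absolute zero.

The methoxy member has a reaction energy of -48.5 kcal/mol in electronic energy, the methylthio member one of -42.7 kcal/mol: the methoxy member is lower in reaction energy by 5.8 kcal/mol.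

In the zero-point-corrected energy the methoxy member shows a reaction energy of -50.6 kcal/mol, the methylthio member one of -45.0 kcal/mol: the methoxy member is lower in reaction energy by 5.6 kcal/mol.

Subtracting the methoxy member's reaction energy from the methylthio member's gives the energy of a formal exchange: the methylthio member's reaction forwards, the methoxy member's backwards.

The methoxy member's reaction energy shifts by -2.1 kcal/mol between electronic energy and the zero-point-corrected energy; the methylthio member's shifts by -2.3 kcal/mol; that takes the difference from +5.8 kcal/mol to +5.6 kcal/mol: a change of 0.2 kcal/mol.

From 247 reactions of this class 329 pairs were formed and counted: 0.1 kcal/mol is the median size of a difference's change, 1.8 kcal/mol that of a reaction energy's shift; in eight pairs out of ten the change is 0.2 kcal/mol or less; for the 250 pairs that can be ranked in electronic energy, the ranking in the zero-point-corrected energy is the same in 243, reversed in none and too close to call in 7; this pair was itself counted for the class.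

Given a further pair from this class, the difference in the zero-point-corrected energy can be put equal to the one in electronic energy, a rule that is off by 0.2 kcal/mol or less eight times out of ten; the lower member stays the lower in 243 of 250 pairs that can be ranked; for a single reaction energy the median shift is 1.8 kcal/mol: at least twice a difference's 0.1 kcal/mol; the counts compare one setting with the other and give no verdict on the harmonic treatment.

Held against that rule, this pair's difference changes by 0.2 kcal/mol, within the rule's 0.2 kcal/mol; the ranking is the same both times: the methoxy member lies lower in electronic energy and in the zero-point-corrected energy.

How often such an estimate holds was counted on some computed cases of the class; for further cases it may hold less often.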